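The bonds to make and to break stand in this drawing, so I write it down: `N#Cc1ccc([N:3]=[N+:1]=[N-:5])cc1.C/[CH:7]=[CH:6]\CC#N>>C[C@@H:7]1[N:5]=[N:1][N:3](c2ccc(C#N)cc2)[C@@H:6]1CC#N`. Two bonds form: N3-C6 and N5-C7. C6-C7 drops to a single bond. N3-N1 drops to a single bond. As drawn, from left to right, this step is a 1,3-dipolar cycloaddition of an azide to an alkene.

Now I check the atoms one by one. N3 carries the benzene ring with its cyano group. N1 is the middle nitrogen of the chain, and N5 is its end. C6 carries the methylene with the second cyano group. C7 carries the methyl group. In the product N3, N1, N5, C7 and C6 close a ring of five atoms, so the nitrogen chain and the two alkene carbons end up in one cycle.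

At the saddle point the reacting atoms form a ring of five atoms. I take that saddle point and the minima on both sides as optimised at B3LYP-D3(BJ)/def2-SVP. Every other level here is a single point on those structures.

Three things are open. How high is the barrier at each level? What reaction energy does each level give? How far does each barrier lie from the one at the geometry's own level? The level is B3LYP-D3(BJ)/def2-SVP in the gas phase, the energies are given in electronic energy and a barrier is counted from the separated molecules, unless something else is named.

I begin with the barriers, and with the geometry's own level. The step carries a 12.1 kcal/mol barrier above the separated molecules, in electronic energy at B3LYP-D3(BJ)/def2-SVP in the gas phase. Next I keep the basis set and take the other name. That single point gives a 22.8 kcal/mol barrier above the separated molecules, in electronic energy at B3LYP/def2-SVP//B3LYP-D3(BJ)/def2-SVP in the gas phase. Then I change the basis set as well. This last single point lands on a 21.2 kcal/mol barrier above the separated molecules, in electronic energy at B3LYP/6-31G(d)//B3LYP-D3(BJ)/def2-SVP in the gas phase.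

Now the product end of the step, in the same order. The geometry's own level has a -29.1 kcal/mol reaction energy between the separate, relaxed molecules of the two sides, in electronic energy at B3LYP-D3(BJ)/def2-SVP in the gas phase. The single point with the same basis set has a -20.3 kcal/mol reaction energy between the separate, relaxed molecules of the two sides, in electronic energy at B3LYP/def2-SVP//B3LYP-D3(BJ)/def2-SVP in the gas phase. The one with the other basis set has a -22.2 kcal/mol reaction energy between the separate, relaxed molecules of the two sides, in electronic energy at B3LYP/6-31G(d)//B3LYP-D3(BJ)/def2-SVP in the gas phase.

That leaves the third question, and I take the barriers again, one level at a time. With B3LYP-D3(BJ)/def2-SVP as the reference, B3LYP/def2-SVP//B3LYP-D3(BJ)/def2-SVP gives a barrier, counted from the separated molecules, that is 10.7 kcal/mol higher, in electronic energy in the gas phase. For the remaining level, with B3LYP-D3(BJ)/def2-SVP as the reference, B3LYP/6-31G(d)//B3LYP-D3(BJ)/def2-SVP gives a barrier, counted from the separated molecules, that is 9.1 kcal/mol higher, in electronic energy in the gas phase.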